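Start with me at the reactant end of the path, where you have two partners and each bond stands as drawn. Here is the whole step, with labels on the reacting atoms: `N#CC[N:9]=[N+:2]=[N-:3].c1ccc(CC[C:5]#[CH:4])cc1>>N#CC[n:9]1[n:2][n:3][cH:4][c:5]1CCc1ccccc1`. As drawn, from left to right, this step is a 1,3-dipolar cycloaddition of an azide to an alkyne.

Read the left side with me. In `N#CC[N:9]=[N+:2]=[N-:3]` you see a chain of three nitrogens, N9, N2 and N3, with a formal positive charge on N2 and a formal negative charge on N3. N9 carries a methylene group, and that methylene group carries the cyano group. In `c1ccc(CC[C:5]#[CH:4])cc1` you see the triple bond C5-C4: C4 is the end carbon with its hydrogen, and C5 carries a two-carbon chain that ends in a phenyl ring.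

Now read the right side, `N#CC[n:9]1[n:2][n:3][cH:4][c:5]1CCc1ccccc1`. The drawn product holds a five-membered ring. Go round it with your finger: N9, N2, N3, C4, C5, and back to N9. N9-C5 forms and N3-C4 forms, and these are the two new bonds that close the ring. So N9 sits on the carbon that bears the chain, and N3 sits on the carbon that bears the hydrogen. Look also at what stays outside the ring: the methylene group with its cyano group hangs on N9, and the chain with its phenyl ring hangs on C5.

You need two conventions from here on. The setting, unless another is named: electronic energy, B3LYP-D3(BJ)/def2-SVP, the gas phase, with a barrier measured from the complex of the two partners. The bond orders are of Wiberg's kind, in the IAO basis and the charges are IAO charges. Along the path the bonds change in one stage.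

Keep your eye on two pairs of atoms, N9 with C5 and N3 with C4. How far apart do they stand at the opening of that stretch? 3% of the way along the stretch of the path in which the bonds change, the electronic energy at B3LYP-D3(BJ)/def2-SVP in the gas phase lies 13.4 kcal/mol above the complex of the two partners; N9-C5 measures 2.51 Å (bond order 0.07), N3-C4 measures 2.44 Å (0.08).

Where does the transition state lie? The transition state comes at 29% of the stretch of the path in which the bonds change. Judged by how far the bond changes have come at the transition state, 22% on average (under 40% early, over 60% late), the transition state is early; the per cent of the stretch says where it lies on the way, which is another measure.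

How high is it? Here the calculation finds a barrier that comes to 19.8 kcal/mol above the complex of the two partners, in electronic energy at B3LYP-D3(BJ)/def2-SVP in the gas phase. Right beside it comes a barrier that comes to 25.2 kcal/mol above the complex of the two partners, in electronic energy at ωB97M-V/def2-TZVP//B3LYP-D3(BJ)/def2-SVP in the gas phase.

Go on to the other side of the transition state, and look again at your two pairs. What separates N9 from C5 and N3 from C4 there? 75% of the way along the stretch of the path in which the bonds change, the electronic energy at B3LYP-D3(BJ)/def2-SVP in the gas phase lies 19.0 kcal/mol below the complex of the two partners; N9-C5 measures 1.83 Å (bond order 0.83), N3-C4 measures 1.47 Å (1.13). The path goes on beyond the point at 75% of that stretch: the energy there is still 47.1 kcal/mol above the minimum at the product end of the path. The calculation closes with a reaction energy that comes to -66.1 kcal/mol between the minima at the two ends of the path, in electronic energy at B3LYP-D3(BJ)/def2-SVP in the gas phase.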